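`COC[NH2+:6][BH3-:4].Fc1cc(F)cc([N:8]=[CH2:7])c1`

What does changing the group on N8 do to this hydrogen transfer?

In `COC[NH2+:6][BH3-:4].Fc1cc(F)cc([N:8]=[CH2:7])c1>>COC[NH:6][BH2:4].Fc1cc(F)cc([NH:8][CH3:7])c1`, H6-N8 and H4-C7 form, and H6-N6 and B4-H4 break. Follow the two hydrogens. H6 leaves N6 for N8, and H4 leaves B4 for C7. C7-N8 drops to a single bond. The molecule that gives up the hydrogens is `[BH3-:4][NH2+:6]COC`, and it is the same molecule in both reactions. The molecule that takes them up differs in one group. In the 3,5-difluorophenyl member, N8 carries the ring of `[CH2:7]=[N:8]c1cc(F)cc(F)c1`; in the methoxymethyl member, N8 carries the open chain of `[CH2:7]=[N:8]COC`. The changed group therefore stands directly on a reacting atom, one that takes on the new bond H6-N8. C7, which receives H4, is next to N8.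

Three things are open. How high is the barrier in each member? How far has each bond come at the transition state? Where does each step end?

Take the barrier. Unless something else is named, an energy here is an electronic energy at ωB97M-V/def2-TZVP on geometries from B3LYP-D3(BJ)/def2-SVP in the gas phase and a barrier is counted from the separated molecules. On that footing, from the 3,5-difluorophenyl member to the methoxymethyl member the barrier in electronic energy above the separated molecules at ωB97M-V/def2-TZVP//B3LYP-D3(BJ)/def2-SVP in the gas phase goes up by 3.8 kcal/mol, from 8.3 kcal/mol to 12.1 kcal/mol.

Now the two transition states, side by side. The bond orders are of Wiberg's kind, in the IAO basis, at B3LYP-D3(BJ)/def2-SVP. Where do they stand on the path? The transition state is early in both members.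

The changed group stands on N8. The pair to ask about is H6-N8 and H6-N6, the two bonds of the travelling H6. For this pair, at the transition state of the 3,5-difluorophenyl member, H6-N6 and H6-N8 are about equally far along. How does H6-N8 compare with the two bonds of H4, the hydrogen that goes to C7? At the transition state of the 3,5-difluorophenyl member, H4-C7 is further along than H6-N8, and B4-H4 is further along than H6-N8 at the transition state of the 3,5-difluorophenyl member.

Now H4 by itself, in each member. B4-H4 and H4-C7 are about equally far along at the transition state of the 3,5-difluorophenyl member, and B4-H4 and H4-C7 are about equally far along at the transition state of the methoxymethyl member. Then the two bonds that break: B4-H4 is further along than H6-N6 at the transition state of the 3,5-difluorophenyl member, and at the transition state of the methoxymethyl member, H6-N6 is less advanced than B4-H4.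

And member against member, bond by bond? The two members are about the same in the mean share of their change in bond order that the four forming and breaking bonds have made, the share of its change in bond order that H6-N8 has made, the share of its change in bond order that H4-C7 has made, the share of its change in bond order that H6-N6 has made and the share of its change in bond order that B4-H4 has made, all at the transition state. How evenly do the bonds change? The 3,5-difluorophenyl member shows a synchronicity of 0.80 at the transition state of the 3,5-difluorophenyl member, and the methoxymethyl member shows a synchronicity of 0.85 at the transition state of the methoxymethyl member.

Then the end of the step, where `BNCOC` stands beside `CNc1cc(F)cc(F)c1` in one reaction and beside `CNCOC` in the other. Here, the reaction energy in electronic energy between the separate, relaxed molecules of the two sides at ωB97M-V/def2-TZVP//B3LYP-D3(BJ)/def2-SVP in the gas phase for the methoxymethyl member, -33.1 kcal/mol, is higher than that for the 3,5-difluorophenyl member, -35.6 kcal/mol.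

Last, the two barriers once more, from the method that gave the geometries: the barrier in electronic energy above the separated molecules at B3LYP-D3(BJ)/def2-SVP in the gas phase for the methoxymethyl member, 3.4 kcal/mol, is higher than that for the 3,5-difluorophenyl member, -1.7 kcal/mol.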